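On seeing `C[CH:3](C[CH:5]=[O:7])[C:1](C)(N)[NH2:2]` and its two products, `[H]/[N:2]=[C:1](/C)N` and `C[CH:3]1C[CH:5]1[OH:7]`, the forecaster pictured a cyclic fragmentation. The drawn structures say what has to happen. C1-C3 breaks and N2-H2 breaks, while C3-C5 forms and O7-H2 forms. C3 and C5 are joined through one methylene carbon, so the new carbon-carbon bond closes a three-membered ring in the alcohol product.

What would such a step cost? The forecaster reasoned that drawing C3 and C5 toward each other across a single methylene carbon should be expensive. It thought that a carbon-carbon sigma bond would have to be largely broken before its replacement could form. The forecaster argued that the second amino group on C1 should ease the departure of the amidine fragment, and it judged that this help would leave the barrier high all the same.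

Where would the saddle point lie? The forecaster assumed that a small-ring alcohol made from an open chain should leave the reaction thermoneutral to endothermic. The forecaster concluded that the transition state should therefore be late. It pictured the hydrogen more than halfway across to oxygen, so that its link to nitrogen would be clearly stretched and its link to oxygen already short.

What has to be known first is where H2 sits at the saddle point, where the reacting atoms form a ring of six. The starting value is an N2-H2 distance of 1.02 Å at the reactant end of the path. The optimised saddle point has an N2-H2 distance of 1.07 Å at the transition state. On that nitrogen side, the forecast of 1.30 Å for N2-H2 came out 0.23 Å too long. What of the other side of the transfer? The same structure shows an O7-H2 distance of 1.55 Å, against an O7-H2 distance of 0.99 Å at the product end of the path. The blind forecast of 1.20 Å for O7-H2 at the transition state came out 0.35 Å too short.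

How do the two carbon-carbon bonds stand? The breaking one starts from a C1-C3 distance of 1.58 Å at the reactant end of the path and reaches a C1-C3 distance of 2.56 Å at the transition state. The closing one shows a C3-C5 distance of 1.97 Å, with a C3-C5 distance of 1.51 Å at the product end of the path as its goal.

Lengths of different bonds are awkward to set side by side, and a common scale is needed: the charges are IAO charges and the bond orders are of Wiberg's kind, in the IAO basis, at B3LYP-D3(BJ)/def2-SVP. On that scale C1-C3 has made 75% of its change in bond order at the transition state, and C3-C5 has made 46% of its change in bond order. For the hydrogen, N2-H2 has made 24% of its change in bond order, and O7-H2 has made 21% of its change in bond order. As for the sequence, along the path C1-C3 changes before N2-H2, and along the path O7-H2 lags behind C1-C3. How evenly do the four changes run? The calculation returns a synchronicity of 0.69 at the transition state, and the path runs in one stage. Over the whole set, on average the four forming and breaking bonds stand at 42% of their change in bond order at the transition state. The place of the saddle point: the blind forecast that the transition state would be late does not hold: this is a central transition state.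

Does charge move while C1-C3 opens? C3 carries a charge of -0.11 e on C3 at the reactant end of the path and a charge of -0.27 e on C3 at the transition state. O7 carries a charge of -0.38 e on O7 at the reactant end of the path and a charge of -0.55 e on O7 at the transition state.

How high is the climb? A convention comes before any energy: unless something else is named, an energy here is an electronic energy at ωB97M-V/def2-TZVP on geometries from B3LYP-D3(BJ)/def2-SVP in the gas phase, and a barrier is counted from the minimum at the reactant end of the path. The two ends of the path are separated by a 10.3 kcal/mol reaction energy in electronic energy between the minima at the two ends of the path at ωB97M-V/def2-TZVP//B3LYP-D3(BJ)/def2-SVP in the gas phase. The saddle point stands at a barrier in electronic energy above the minimum at the reactant end of the path at ωB97M-V/def2-TZVP//B3LYP-D3(BJ)/def2-SVP in the gas phase that comes to 51.4 kcal/mol. For this height, the blind forecast of 48.0 kcal/mol for the barrier in electronic energy above the minimum at the reactant end of the path at ωB97M-V/def2-TZVP//B3LYP-D3(BJ)/def2-SVP in the gas phase came out 3.4 kcal/mol too low.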